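What barrier, which lengths for the forming bonds and what kind of transition state belong to the step `O=C[C:8]([CH:4]=[CH2:9])=[CH2:3].Fc1ccc([CH:7]=[O:2])cc1>>O=C[C:8]1=[CH:4][CH2:9][C@@H:7](c2ccc(F)cc2)[O:2][CH2:3]1`? On seeing the structures, the forecaster thought that the aldehyde would be a poor partner because its carbon-oxygen pi bond was strong and polar.

The step drawn here, read from left to right, is a hetero-Diels-Alder reaction of a diene with a heterodienophile.

Partner A is `[CH2:9]=[CH:4][C:8](=[CH2:3])C=O`, which bears C3, C4, C8 and C9, and partner B is `[O:2]=[CH:7]c1ccc(F)cc1`, which bears O2 and C7. C8 carries the formyl group. C9-C7 forms between a methylene end of the diene and the aldehyde carbon, and C3-O2 forms between the other methylene end and the aldehyde oxygen. The product holds a ring of six atoms: C8, C4, C9, C7, O2 and C3. In that ring C4-C8 rises to a double bond, while C9-C4, C8-C3 and C7-O2 each drop to a single bond.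

The forecaster reasoned that the formyl group on C8 would deactivate the diene. It thought that neither partner would be rich or poor in a way that suited the other. It judged the ring fluorine too remote to change that picture. It reasoned that both handicaps would weigh on the barrier of a single pericyclic step in the gas phase. The forecaster argued that C7 would be the electrophilic end of the polar carbonyl group and that it would seek the unsubstituted terminus C9. It expected C3 to be a weaker partner for the oxygen because the formyl group beside it would make that terminus less electron-rich, but it was mistaken in this reasoning, since an electron-poor carbon is a better match for the nucleophilic oxygen. It expected C9-C7 to be the short, developed bond at the transition state and C3-O2 the long one. The forecaster concluded that the transition state would be central because one bond would be developed while the other stayed open, and the diene would keep part of its conjugation.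

The calculation takes up these questions in turn. The path has a single stage, and its saddle point has a single imaginary frequency of 570i cm-1. The reacting atoms of this exo transition state form a ring of six atoms. The optimised structure has C9-C7 measuring 2.25 Å at the transition state. The forecast of 2.05 Å for C9-C7 is 0.20 Å shorter than the calculated value. On the oxygen side, the same structure has C3-O2 measuring 1.83 Å. The forecast of 2.45 Å for C3-O2 is 0.62 Å longer than the calculated value. The path ends with C9-C7 measuring 1.54 Å at the product end of the path and C3-O2 measuring 1.41 Å.

How far have the bonds come at the saddle point? The bond orders are of Wiberg's kind, in the IAO basis and the charges are IAO charges, at B3LYP-D3(BJ)/def2-SVP. The bond order of C9-C7 at the transition state, 0.36, is smaller than that of C3-O2, 0.49. C9-C7 has made 37% of its change in bond order at the transition state, and C3-O2 has made 50% of its change in bond order. The two forming bonds have made 44% of their change in bond order on average. As to the look of the saddle point, the blind forecast that the transition state would be central holds: this is a central transition state.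

Energy comes next, beginning with the cost of bending the partners. Energies are given in electronic energy at ωB97M-V/def2-TZVP//B3LYP-D3(BJ)/def2-SVP in the gas phase and a barrier is counted from the separated molecules, unless something else is named. The 24.2 kcal/mol of electronic energy to distort partner A, the 9.8 kcal/mol of electronic energy to distort partner B and the electronic interaction energy of -15.6 kcal/mol between them add up to the barrier of 18.4 kcal/mol in electronic energy above the separated molecules at B3LYP-D3(BJ)/def2-SVP in the gas phase. The step as a whole carries a -27.3 kcal/mol reaction energy at ωB97M-V/def2-TZVP//B3LYP-D3(BJ)/def2-SVP in the gas phase, in electronic energy, between the separate, relaxed molecules of the two sides. For the height of the barrier itself, with the saddle point and the minima on both sides kept as optimised at B3LYP-D3(BJ)/def2-SVP, the barrier in electronic energy above the separated molecules in the gas phase comes to 18.4 kcal/mol at B3LYP-D3(BJ)/def2-SVP, 25.4 kcal/mol at B3LYP/6-31G(d), 22.6 kcal/mol at M06-2X/def2-TZVP, 16.1 kcal/mol at PBE0-D3(BJ)/def2-SVP and 23.9 kcal/mol at ωB97M-V/def2-TZVP. The blind forecast of 29.0 kcal/mol for the barrier in electronic energy above the separated molecules at ωB97M-V/def2-TZVP//B3LYP-D3(BJ)/def2-SVP in the gas phase lies 5.1 kcal/mol over the calculated value.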